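`O=C(C(F)(F)F)/[CH:6]=[S+:7]/[O-:4].C[C:2]#[C:8]c1ccoc1`

Ring to keep in mind, five atoms: C6, S7 and O4 from the sulfine, C2 and C8 from the alkyne, in `O=C(C(F)(F)F)/[CH:6]=[S+:7]/[O-:4].C[C:2]#[C:8]c1ccoc1>>C[C:2]1=[C:8](c2ccoc2)[O:4][S:7][C@H:6]1C(=O)C(F)(F)F`. As drawn, from left to right, this step is a 1,3-dipolar cycloaddition of a sulfine (a thiocarbonyl oxide) to an alkyne. This sulfine has two forms, and this step starts from the one with the larger group on carbon across from the oxygen; its barrier and reaction energy count from that form alone.

Reading the drawing: on the left, C6 carries a hydrogen and a carbonyl group bearing the trifluoromethyl group, and it is double-bonded to S7. S7 holds the positive charge and O4 the negative one. In the alkyne, C2 carries a methyl group and C8 carries the furan ring. Two bonds form: C6-C2 and O4-C8. So the oxygen end of the sulfine goes to the carbon with the furan ring, and its carbon end goes to the carbon with the methyl group. On the right, C6-S7 drops to a single bond, C2-C8 is drawn double, and the new ring holds C2, C8, O4, S7 and C6. The optimised saddle point is s-trans, with the oxygen of that carbonyl group on the side of its bond to C6 away from the double bond C6-S7.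

Open questions for this step. How high does the saddle point stand? How far does that height move when the geometries stay and the level changes? And where does the step land?

Convention for these notes: unless the sentence names something else, read every energy as electronic energy at ωB97M-V/def2-TZVP on geometries from B3LYP-D3(BJ)/def2-SVP in the gas phase and every barrier as measured from the separated molecules. For the height of the saddle point, the calculation has a 23.1 kcal/mol barrier at ωB97M-V/def2-TZVP//B3LYP-D3(BJ)/def2-SVP in the gas phase, in electronic energy, above the separated molecules.

Now the same geometries at other levels. Side by side, with the saddle point and the minima on both sides kept as optimised at B3LYP-D3(BJ)/def2-SVP, the barrier in electronic energy above the separated molecules in the gas phase comes to 11.5 kcal/mol at B3LYP-D3(BJ)/def2-SVP, 20.6 kcal/mol at B3LYP/6-31G(d), 10.9 kcal/mol at B3LYP-D3(BJ)/6-31G(d), 20.2 kcal/mol at ωB97X-D/6-311+G(d,p) and 23.1 kcal/mol at ωB97M-V/def2-TZVP. Taking the shifts one by one, with B3LYP-D3(BJ)/def2-SVP as the reference, B3LYP/6-31G(d)//B3LYP-D3(BJ)/def2-SVP gives a barrier, counted from the separated molecules, that is 9.1 kcal/mol higher, in electronic energy in the gas phase. Next in line, with B3LYP-D3(BJ)/def2-SVP as the reference, B3LYP-D3(BJ)/6-31G(d)//B3LYP-D3(BJ)/def2-SVP moves the barrier, counted from the separated molecules, by no more than 0.6 kcal/mol, in electronic energy in the gas phase: the two values count as about the same. Third, with B3LYP-D3(BJ)/def2-SVP as the reference, ωB97X-D/6-311+G(d,p)//B3LYP-D3(BJ)/def2-SVP gives a barrier, counted from the separated molecules, that is 8.7 kcal/mol higher, in electronic energy in the gas phase.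

Now where the step leads. The path shows a reaction energy of -50.7 kcal/mol at B3LYP-D3(BJ)/def2-SVP in the gas phase, in electronic energy, between the minima at the two ends of the path. The step ends with a reaction energy of -45.3 kcal/mol at ωB97M-V/def2-TZVP//B3LYP-D3(BJ)/def2-SVP in the gas phase, in electronic energy, between the minima at the two ends of the path.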